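`Fc1cccc([C@H:5]([O:8][CH:2]=[CH2:4])[CH:7]=[CH2:9])c1`

The ring of six atoms in which the bonds change runs through C4, C2, O8, C5, C7 and C9, in that order, and back to C4. In the reactant, `[CH2:4]=[CH:2][O:8][C@H:5]([CH:7]=[CH2:9])c1cccc(F)c1`, five of these links are drawn as bonds, and the gap between the chain ends C9 and C4 is the open one. With labels on the reacting atoms, the reactant reads `Fc1cccc([C@H:5]([O:8][CH:2]=[CH2:4])[CH:7]=[CH2:9])c1`. O8 is the ether oxygen and has two carbon neighbours. On one side stands C2, a vinyl carbon that carries one hydrogen and is double-bonded to the terminal methylene carbon C4. On the other side stands C5, the stereogenic carbon. It carries one hydrogen, a second vinyl group made up of C7 and the terminal methylene carbon C9, and a benzene ring with a fluorine atom meta to C5. This benzene ring lies outside the ring of reacting atoms.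

The two terminal carbons meet: C4-C9 forms as a new carbon-carbon single bond, while O8-C5 breaks. In the same step, C2-O8 rises to a double bond and C5-C7 rises to a double bond, whereas C4-C2 and C7-C9 each drop to a single bond. The product, `O=CCC/C=C/c1cccc(F)c1`, is an open chain, labelled `Fc1cccc(/[CH:5]=[CH:7]/[CH2:9][CH2:4][CH:2]=[O:8])c1`. C2 is now the carbon of an aldehyde group, with O8 as its oxygen and its one hydrogen retained. C4 and C9 are two adjacent methylene groups that link this aldehyde carbon to C7. The carbon-carbon double bond of the product lies between C7 and C5 and is drawn trans. The benzene ring stays on C5, which keeps its hydrogen and is no longer stereogenic, and the fluorine atom stays meta to C5.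

This reaction's class has a card, which rests on 43 reactions of our own computing; each is, as drawn, a Claisen-type [3,3]-sigmatropic rearrangement of an allyl vinyl or allyl aryl ether, sulfide or amine, and has a path that joins its two ends; all of them are computed here along the path that passes through a chair-shaped saddle point and forms the new stereogenic double bond in the (E) form, and start from a 4-substituted allyl vinyl ether. At ωB97M-V/def2-TZVP//B3LYP-D3(BJ)/def2-SVP in the gas phase, all energies are electronic; a barrier counts from the minimum at the reactant end of the path. The card's barriers have a median of 29.3 kcal/mol; eight of ten lie between 27.7 kcal/mol and 30.9 kcal/mol. With each member left out in turn, the median of the others misses its barrier by 1.2 kcal/mol on the mean and comes within two kcal/mol for 86% of them. Made without this reaction, the estimate is 29.3 kcal/mol. Its calculated barrier is 29.0 kcal/mol. Against the card's middle eight tenths this barrier lies inside the span. At 0.3 kcal/mol too high, the estimate's miss is smaller than the card's mean error of 1.2 kcal/mol. At the saddle point, for C4-C9 the card's middle eight tenths run from 2.38 Å to 2.52 Å, the card's estimate is 2.48 Å, the calculated length 2.50 Å; for O8-C5 the card's middle eight tenths run from 1.92 Å to 1.97 Å, the card's estimate is 1.95 Å, the calculated length 1.95 Å. The saddle point is central, judged by how far the bond changes have come.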